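`C[C@](C[S@+]([O-])c1ccccn1)(C(=O)Nc1ccc(C#N)c(C(F)(F)F)c1)[OH:4].O=[C:5]([n+:7]1ccc(N(C)C)cc1)C.C(C([O-:2])=O)(C)C`

The forecaster thought of the carbon C5 at once. I write down the step it looked at: `C[C@](C[S@+]([O-])c1ccccn1)(C(=O)Nc1ccc(C#N)c(C(F)(F)F)c1)[OH:4].O=[C:5]([n+:7]1ccc(N(C)C)cc1)C.C(C([O-:2])=O)(C)C>>C[C@](C[S@+]([O-])c1ccccn1)(C(=O)Nc1ccc(C#N)c(C(F)(F)F)c1)[O:4][C:5](C)=O.[OH:2]C(C(C)C)=O.CN(c1cc[n:7]cc1)C`. The step is an acyl transfer from an acyl pyridinium ion to an alcohol, with a carboxylate taking the proton. The forecaster saw the drawings, the bonds that change, the method and what was asked, but no number.

I read the drawing for myself. C5 carries a methyl group and a carbonyl oxygen. It is bonded to N7, the ring nitrogen of the acetyl dimethylaminopyridinium. O4 is the hydroxyl oxygen of the substrate, and it carries H4. O2 is an oxygen of the isobutyrate. The carbon bearing O4 also bears a methyl group, the amide carbonyl and a methylene arm to sulfur. So this alcohol is tertiary. O4-C5 forms, H4-O2 forms, C5-N7 breaks and O4-H4 breaks.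

Now the forecaster's reasoning. The forecaster reasoned that C5 should be very electrophilic. It reasoned that approach to C5 should cost energy at this tertiary alcohol. It expected the neighbouring amide carbonyl to make O4 less nucleophilic. It reasoned that part of the attraction within the ion pair would be lost too. It judged that the electrophilic carbon would offset those costs. The forecaster concluded that the barrier should reflect that balance.

The proton came next. The forecaster assumed the amide carbonyl would make the hydroxyl more acidic. It expected that acidity to help the carboxylate remove the proton. The forecaster pictured a transition state with the proton largely moved to O2. It expected H4-O2 to be only a little longer than a normal hydroxyl bond. It expected O4-C5 to be clearly longer than a finished single bond, because the strong electrophile and an alkoxide-like oxygen should need only partial bonding.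

I turn to the calculation. The source of both energies and geometries is OrbMol v2 (a neural network potential). The potential approximates ωB97M-V with def2-TZVPD. The electronic energies were corrected by a small network taught on similar steps at the potential's target DFT level. Values are gas-phase electronic energy, counted from the starting minimum; in that minimum the molecules lie together as a single complex.

How high is the climb? I get a barrier of 13.3 kcal/mol. The blind guess of 14.0 kcal/mol for the barrier came out 0.7 kcal/mol too high. What about the whole step? I write down an energy of reaction of -14.7 kcal/mol from one end of the path to the other, where the products stay together as one complex. Only one starting arrangement and conformer of the partners was followed.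

I go through the bonds one at a time. Wiberg bond orders stem from GFN2-xTB.

I take C5-N7 now. The reactant has a C5-N7 separation of 1.46 Å in the path's first minimum. The saddle point has a C5-N7 length of 1.52 Å in the transition structure and C5-N7 with a bond order of 0.83.

I move to O4-H4. The reactant has O4-H4 of length 1.00 Å at the path's start. The saddle point has O4-H4 at 1.35 Å at the saddle and O4-H4 with a bond order of 0.25.

Now the new bond to C5. The saddle point has O4-C5 measuring 2.00 Å. The guess of 1.80 Å for O4-C5 turned out 0.20 Å too short. I add O4-C5 with a bond order of 0.31. The product has O4-C5 of length 1.35 Å at the end of the path.

One bond remains. The product has H4-O2 of length 1.00 Å at the product end. The saddle point has H4-O2 with a bond order of 0.58 in the transition state and H4-O2 measuring 1.09 Å in the transition structure. The forecast of 1.10 Å for H4-O2 ended up 0.01 Å too long. Zero-point energy is not part of the electronic energies, while a hydrogen moves in this step. Not drawn is a hydrogen bond at all three points, from a hydrogen on nitrogen that stays on its atom to an oxygen (two bonds from O2). A hydrogen bond that is not drawn joins the former H4 to a ring nitrogen (five bonds from O4) at the end. At the end of this path the pyridine has left the carbon; a shallow tetrahedral adduct on the way is not ruled out at the reference level.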